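A: Both reactants, `C[Si](C)(C)[C@H:4]1[CH:9]=[CH:3][O:5]1` and `FC(F)(F)O[C@H:4]1[CH:9]=[CH:3][O:5]1`, are the same four-membered ring, with one oxygen and one carbon-carbon double bond. The saturated ring carbon C4 is bonded to the ring oxygen O5, a hydrogen and the group that varies: trimethylsilyl through silicon in one member, trifluoromethoxy through oxygen in the other.

B: So the change sits directly on a reacting atom?

A: Yes. The step is `C[Si](C)(C)[C@H:4]1[CH:9]=[CH:3][O:5]1>>C[Si](C)(C)/[CH:4]=[CH:9]/[CH:3]=[O:5]`, and the other member runs the same way with its own group. O5-C4 breaks, and C4 is one end of that bond. O5-C3 rises to a double bond, C3-C9 drops to a single bond, and C9-C4 rises to a double bond.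

B: What would one expect from the structures alone?

A: The forecaster reasoned that a second oxygen on C4 would stabilise the reactant. It thought that the trifluoromethoxy group would disfavour an electron-poor C4 at the transition state. The trimethylsilyl group was thought to donate through its carbon-silicon bond into the breaking bond. The forecaster expected the trimethylsilyl member to have the lower barrier. The forecaster guessed a size for the gap too.

B: And the calculation?

A: Energies are given in electronic energy at ωB97M-V/def2-TZVP//B3LYP-D3(BJ)/def2-SVP in the gas phase, unless something else is named, and a barrier is counted from the reactant at its lowest located minimum. On the direction of the effect, the blind forecast that the trimethylsilyl member would have the lower barrier does not hold: the barrier in electronic energy above the reactant at its lowest located minimum at ωB97M-V/def2-TZVP//B3LYP-D3(BJ)/def2-SVP in the gas phase for the trimethylsilyl member, 28.3 kcal/mol, is higher than that for the trifluoromethoxy member, 19.5 kcal/mol. The blind forecast of 3.0 kcal/mol for the gap by which the trimethylsilyl member would lie below the other, both barriers taken in electronic energy above the reactant at its lowest located minimum at ωB97M-V/def2-TZVP//B3LYP-D3(BJ)/def2-SVP in the gas phase, came out 11.8 kcal/mol too large.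

B: Set side by side, how do the two barriers stand?

A: The barrier in electronic energy above the reactant at its lowest located minimum at ωB97M-V/def2-TZVP//B3LYP-D3(BJ)/def2-SVP in the gas phase of the trifluoromethoxy member lies 8.8 kcal/mol below that of the trimethylsilyl member.

B: Then the transition states, with the group on C4 in mind. By bond order is meant the Wiberg bond order in the IAO basis, by charge the IAO charge, at B3LYP-D3(BJ)/def2-SVP. What has become of O5-C4 there?

A: The two members are about the same in the share of its change in bond order that O5-C4 has made and the charge on O5, all at the transition state. The transition state is central in both members.

B: And C4 itself, the atom that bears the group?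

A: The charge on C4 at the transition state of the trimethylsilyl member, -0.18 e, is more negative than that at the transition state of the trifluoromethoxy member, 0.24 e.

B: Where does the step end for each member?

A: The reaction energy in electronic energy between the separate, relaxed molecules of the two sides at ωB97M-V/def2-TZVP//B3LYP-D3(BJ)/def2-SVP in the gas phase for the trifluoromethoxy member, -23.3 kcal/mol, is higher than that for the trimethylsilyl member, -27.5 kcal/mol.

B: What do the two barriers look like at the other level?

A: The barrier in electronic energy above the reactant at its lowest located minimum at B3LYP-D3(BJ)/def2-SVP in the gas phase for the trifluoromethoxy member, 16.5 kcal/mol, is lower than that for the trimethylsilyl member, 25.4 kcal/mol.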